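In `CS[C:7]([O:5][CH2:2][C:6](OC(C)=O)=[CH2:3])=[S:8]>>CS[C:7](=[O:5])[S:8][CH2:3][C:6](OC(C)=O)=[CH2:2]`, a methylthio group sits on C7 and an acetoxy group sits on C6.

The step drawn here, read from left to right, is a [3,3] rearrangement of an O-allylic thiono compound to the S-allylic thiolo compound, drawn as one step.

What is the molecule on the left? C7 is a thiocarbonyl carbon: it is double-bonded to S8 and single-bonded to O5 and to the sulfur of the methylthio group. O5 links C7 to the methylene carbon C2. C2 is bonded to C6, an alkene carbon, and the double bond of C6 runs to the terminal methylene carbon C3.

What is the molecule on the right? Here C7 is a carbonyl carbon, double-bonded to O5 and single-bonded to two sulfur atoms, S8 and that of the methylthio group. S8 links C7 to the methylene carbon C3. C3 is bonded to C6, and the double bond of C6 runs to the terminal methylene carbon C2.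

Which bonds are new and which are gone? S8-C3 forms between the thiocarbonyl sulfur and the alkene end, and O5-C2 breaks. C7-O5 rises to a double bond, S8-C7 drops to a single bond, C2-C6 rises to a double bond, and C6-C3 drops to a single bond.

Both levels are run on one set of geometries, from B3LYP-D3(BJ)/def2-SVP; by reaction energy is meant the difference between the reactant and the product, each at its lowest located minimum; the energies are electronic, in the gas phase.

This step's reaction energy reads -15.0 kcal/mol at B3LYP-D3(BJ)/def2-SVP and -16.9 kcal/mol at B3LYP-D3(BJ)/def2-TZVP: the reaction energy shifts by -1.9 kcal/mol.

In this class, with 367 steps counted, the shift has a median of -2.3 kcal/mol, eight of ten from -2.7 kcal/mol to -1.8 kcal/mol; this step is among those counted and lies inside that span.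

On a further step of the class, take 2.3 kcal/mol off its reaction energy at B3LYP-D3(BJ)/def2-SVP to estimate the one at B3LYP-D3(BJ)/def2-TZVP, usually to within 0.5 kcal/mol (how far that span reaches from its median); the margin tells how well the one level can stand in for the other in this class, not how accurate either is.

Applied to this step, the rule turns -15.0 kcal/mol into -17.3 kcal/mol (less 2.3 kcal/mol), against -16.9 kcal/mol at B3LYP-D3(BJ)/def2-TZVP; the difference, 0.4 kcal/mol, is inside the margin; if the 2.3 kcal/mol is left out, the gap comes to 1.9 kcal/mol.

How often such an estimate holds was counted on some computed cases of the class; for further cases it may hold less often.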